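Look at the step on the board, and read it from the structures alone: `FC(F)(F)[C:2]#[N+:4][S-:7].C[C:1](C)=[CH:6]CC#N>>C[C:1]1(C)[S:7][N:4]=[C:2](C(F)(F)F)[C@@H:6]1CC#N`. The forecaster reasoned that the trifluoromethyl group on C2 would draw electron density out of that carbon and make it the electrophilic end of the molecule. Keep that thought in mind while we name what you are looking at.

The step drawn here, read from left to right, is a 1,3-dipolar cycloaddition of a nitrile sulfide to an alkene. Partner A is `FC(F)(F)[C:2]#[N+:4][S-:7]`, which bears C2, N4 and S7, and partner B is `C[C:1](C)=[CH:6]CC#N`, which bears C1 and C6.

What can you read straight off the drawing? In partner A, C2 carries the trifluoromethyl group and is joined to N4, and N4 is joined to S7. In partner B, a double bond joins C1 and C6. C1 bears two methyl groups, while C6 bears one hydrogen and a cyanomethyl group. Which bonds must form? Two of them: C2-C6 and S7-C1. In the same step C6-C1 drops to a single bond, and C2-N4 drops from a triple to a double bond. Now look at the right-hand side of the scheme, and you will count a five-membered ring in the product.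

Now put yourself in the forecaster's place, with no calculation at hand. How far apart should the reacting atoms stand at the transition state? The forecaster expected C2-C6 to be the more advanced contact, on account of that same trifluoromethyl group. S7-C1 should stay considerably longer, since sulfur was expected to form longer bonds generally. The two methyl groups on C1 should also keep the sulfur further away.

And the height of the barrier? The forecaster judged the dipole to be reactive, with a small gap to its partner. It reasoned that the alkene would be electron-rich and unactivated by conjugation. A penalty should come from the lost rotational freedom and from the substitution at C1. Where on the path should the saddle point sit? The forecaster expected an early transition state, since the dipole should be high in energy and the cycloaddition strongly exergonic.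

So much for the reasoning; now you can turn to the calculation. The path has a single stage, and its saddle point shows a single imaginary frequency of 318i cm-1. What motion does that mode describe? C2-C6 makes up 74% of the stretching of the two forming bonds in the imaginary mode, and S7-C1 makes up 26% of the stretching of the two forming bonds in the imaginary mode.

Let us take the distances one bond at a time, beginning with the carbon-carbon contact. The optimised structure has C2-C6 at 2.24 Å at the transition state, and the path ends with C2-C6 at 1.52 Å at the product end of the path. The blind forecast of 2.20 Å for C2-C6 at the transition state came out 0.04 Å too short, which counts as a hit.

Now move across the ring to the sulfur side, where the calculation places S7-C1 at 2.96 Å, and the path ends with S7-C1 at 1.88 Å at the product end of the path. The blind forecast of 2.75 Å for S7-C1 at the transition state came out 0.21 Å too short.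

What do the electrons do at this point? You need one definition here: by bond order is meant the Wiberg bond order in the IAO basis, by charge the IAO charge, at B3LYP-D3(BJ)/def2-SVP. Start with the orbitals of the two partners, where the gap from the HOMO of partner A to the LUMO of partner B at B3LYP-D3(BJ)/def2-SVP, 6.8 eV, is larger than the gap from the HOMO of partner B to the LUMO of partner A at B3LYP-D3(BJ)/def2-SVP, 5.4 eV. Then follow the charge across the two partners: partner B has given up 0.07 e of charge at the transition state, and partner A has taken up 0.07 e of charge at the transition state.

How far have the bonds come? The bond order of C2-C6 at the transition state, 0.27, is larger than that of S7-C1, 0.19. Put on a scale from reactant to product, C2-C6 has covered 28% of the way to its product bond order at the transition state, and S7-C1 has covered 21% of the way to its product bond order. The bonds of the two partners appear as well, and the saddle point has C2-N4 with a bond order of 2.15 and C6-C1 with a bond order of 1.60. For the two new bonds as a pair, the two forming bonds have made 24% of their change in bond order on average. On the place of the saddle point along the path, the blind forecast that the transition state would be early holds: the saddle point is early.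

That leaves the energies. You need one more definition here: barriers are counted from the complex of the two partners; unless something else is named they are given in free energy (harmonic, 1 atm), in the gas phase, at ωB97M-V/def2-TZVP//B3LYP-D3(BJ)/def2-SVP. What does the whole step release? For the step as drawn, the calculation gives a -45.6 kcal/mol reaction energy in free energy (harmonic, 1 atm) between the minima at the two ends of the path at ωB97M-V/def2-TZVP//B3LYP-D3(BJ)/def2-SVP in the gas phase.

And how high is the climb? Watch the numbers as you go through the methods: keeping the structures of the saddle point and of the minima on both sides as B3LYP-D3(BJ)/def2-SVP gave them, the barrier in free energy (harmonic, 1 atm) above the complex of the two partners in the gas phase is 12.9 kcal/mol at B3LYP-D3(BJ)/def2-SVP, 13.8 kcal/mol at B3LYP-D3(BJ)/def2-TZVP, 16.0 kcal/mol at M06-2X/6-311+G(d,p), 16.2 kcal/mol at ωB97X-D/def2-SVP and 16.5 kcal/mol at ωB97M-V/def2-TZVP. The blind forecast of 19.0 kcal/mol for the barrier in free energy (harmonic, 1 atm) above the complex of the two partners at ωB97M-V/def2-TZVP//B3LYP-D3(BJ)/def2-SVP in the gas phase came out 2.5 kcal/mol too high.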